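Start with what sits on the reacting atoms. Look at `CC/[CH:4]=[N+:3](/C)[O-:7]`. C4 carries an ethyl group and one hydrogen, N3 carries a positive charge and a methyl group, and O7 carries a negative charge and nothing else. Now look at its partner, `CC(C)[C:8]#[CH:2]`. C2 is a bare alkyne terminus with one hydrogen, and C8 bears the isopropyl group.

What can these two molecules do? Either way two bonds form, and a five-membered ring results from the same five atoms. The fork lies in which alkyne carbon meets which end of the other molecule. One possibility is drawn as `CC/[CH:4]=[N+:3](/C)[O-:7].CC(C)[C:8]#[CH:2]>>CC[C@@H:4]1[N:3](C)[O:7][C:8](C(C)C)=[CH:2]1`. Here C4-C2 forms and O7-C8 forms. This is the substituted carbon at oxygen path, and the isopropyl-bearing C8 ends up on O7. The rival is drawn as `CC/[CH:4]=[N+:3](/C)[O-:7].CC(C)[C:8]#[CH:2]>>CC[C@H:4]1[N:3](C)[O:7][CH:2]=[C:8]1C(C)C`. Here C4-C8 forms and O7-C2 forms. This is the substituted carbon at carbon path, and C8 with its isopropyl group ends up on C4.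

What would you expect from the structures alone? The forecaster mistakenly reasoned that the largest lobe of the filled orbital would sit on C4, though in a nitrone like this one it sits on the oxygen. The forecaster reasoned that the alkyl group would push density toward C8 and leave C2 as the better acceptor site, which is probably mistaken, as an alkyl group usually pushes π density toward the far carbon, here C2. The forecaster argued that matching those supposed lobes should favour the C4-C2 bond. It expected the isopropyl group on the substituted carbon at carbon path to enter the region of the ethyl group on C4 and the methyl group on N3. It expected the same group on the rival path to sit beside O7, while a bare C2 would meet the ethyl end. The forecaster thought that both effects would lower the barrier of the substituted carbon at oxygen path. The forecaster reasoned that the gap would be clear but limited, because the electronic bias should be moderate and the new bonds would still be long at the transition state.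

Unless something else is named, an energy here is an electronic energy at ωB97M-V/def2-TZVP on geometries from B3LYP-D3(BJ)/def2-SVP in the gas phase and a barrier is counted from the separated molecules. Concerning the two barriers, the blind forecast that the substituted carbon at oxygen path would have the lower barrier holds: the barrier in electronic energy above the separated molecules at ωB97M-V/def2-TZVP//B3LYP-D3(BJ)/def2-SVP in the gas phase on the substituted carbon at oxygen path, 13.2 kcal/mol, is lower than that on the substituted carbon at carbon path, 15.7 kcal/mol. The size of the gap comes next: the blind forecast of 3.0 kcal/mol for the gap by which the substituted carbon at oxygen path would lie below the other, both barriers taken in electronic energy above the separated molecules at ωB97M-V/def2-TZVP//B3LYP-D3(BJ)/def2-SVP in the gas phase, came out 0.5 kcal/mol too large, which counts as a hit.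

What do the two transition states look like? By bond order is meant the Wiberg bond order in the IAO basis, at B3LYP-D3(BJ)/def2-SVP. On both paths the reacting atoms form a ring of five atoms. One optimised structure has 2.18 Å for C4-C2 and 2.20 Å for O7-C8 at the transition state of the substituted carbon at oxygen path. How far have those bonds come? C4-C2 stands at 34% of its change in bond order, and O7-C8 stands at 26% of its change in bond order. Its rival has 2.20 Å for C4-C8 and 2.12 Å for O7-C2 at the transition state of the substituted carbon at carbon path. And how far have these bonds come? C4-C8 stands at 34% of its change in bond order, and O7-C2 stands at 29% of its change in bond order. Where do these saddle points stand along their paths? The transition state is early in both paths.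

Now set the two paths side by side: the substituted carbon at oxygen path is favoured over the substituted carbon at carbon path, of the paths computed. As for the gap, the barrier in electronic energy above the separated molecules at ωB97M-V/def2-TZVP//B3LYP-D3(BJ)/def2-SVP in the gas phase of the substituted carbon at carbon path lies 2.5 kcal/mol above that of the substituted carbon at oxygen path.

And what of the products, `CC[C@H]1C=C(C(C)C)ON1C` and `CC[C@@H]1C(C(C)C)=CON1C`? The reaction energy in electronic energy between the separate, relaxed molecules of the two sides at ωB97M-V/def2-TZVP//B3LYP-D3(BJ)/def2-SVP in the gas phase on the substituted carbon at carbon path, -47.8 kcal/mol, is higher than that on the substituted carbon at oxygen path, -51.4 kcal/mol.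

You can also set a second pair of barriers side by side: the barrier in electronic energy above the separated molecules at B3LYP-D3(BJ)/def2-SVP in the gas phase on the substituted carbon at oxygen path, 8.3 kcal/mol, is lower than that on the substituted carbon at carbon path, 10.9 kcal/mol.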